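`C/[N:8]=[CH:3]/[O:6][c:1]1ccc(-c2cccc(C#N)c2)cn1`

What barrier does this step have, and from which starting point, at which level and in which medium is that number read?

C1 is a carbon of a pyridine ring and stands next to the ring nitrogen. It carries O6, and O6 is joined to C3, which bears one hydrogen and a double bond to N8. N8 carries a methyl group, and the pyridine ring also carries a phenyl ring with a cyano group. The step as drawn is `C/[N:8]=[CH:3]/[O:6][c:1]1ccc(-c2cccc(C#N)c2)cn1>>C[N:8]([CH:3]=[O:6])[c:1]1ccc(-c2cccc(C#N)c2)cn1`. C1-O6 breaks, C1-N8 forms, C3-N8 drops to a single bond and O6-C3 rises to a double bond. The step drawn here, read from left to right, is a Chapman rearrangement.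

The forecaster reasoned that N8 must reach C1 while O6 is still attached. It reasoned that this should force C1, O6, C3 and N8 into a tight arrangement at the saddle point. It assumed that this arrangement would be the main cost. The forecaster judged N8 a weak nucleophile. It expected relief from the ring nitrogen next to C1, which should accept the negative charge of the attack. The forecaster argued that the cyanophenyl group should draw further electron density from the ring. It judged that this relief would offset only part of the cost. The forecaster reasoned that a carbon-oxygen double bond beside an amide nitrogen should be more stable than a carbon-nitrogen double bond beside an aryl ether oxygen. The product was expected to lie below the reactant.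

Unless the sentence names something else, read every energy as electronic energy at ωB97M-V/def2-TZVP on geometries from B3LYP-D3(BJ)/def2-SVP in the gas phase and every barrier as measured from the reactant at its lowest located minimum. The calculation gives a 38.5 kcal/mol barrier above the reactant at its lowest located minimum, in electronic energy at ωB97M-V/def2-TZVP//B3LYP-D3(BJ)/def2-SVP in the gas phase. The blind forecast of 32.0 kcal/mol for the barrier in electronic energy above the reactant at its lowest located minimum at ωB97M-V/def2-TZVP//B3LYP-D3(BJ)/def2-SVP in the gas phase came out 6.5 kcal/mol too low. The path has a starting point of its own, and the climb from there comes to a 39.1 kcal/mol barrier above the minimum at the reactant end of the path, in electronic energy at ωB97M-V/def2-TZVP//B3LYP-D3(BJ)/def2-SVP in the gas phase.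

Other levels can stand beside this one on the same structures. With the saddle point and the minima on both sides kept as optimised at B3LYP-D3(BJ)/def2-SVP, the barrier in electronic energy above the reactant at its lowest located minimum in the gas phase comes to 38.9 kcal/mol at B3LYP-D3(BJ)/def2-SVP, 41.4 kcal/mol at M06-2X/def2-TZVP, 37.2 kcal/mol at PBE0-D3(BJ)/def2-SVP, 39.1 kcal/mol at ωB97X-D/def2-TZVP and 38.5 kcal/mol at ωB97M-V/def2-TZVP. Set against the level of the geometries themselves, going from B3LYP-D3(BJ)/def2-SVP to M06-2X/def2-TZVP//B3LYP-D3(BJ)/def2-SVP, in electronic energy in the gas phase, raises the barrier, counted from the reactant at its lowest located minimum, by 2.5 kcal/mol. From that same start, going from B3LYP-D3(BJ)/def2-SVP to PBE0-D3(BJ)/def2-SVP//B3LYP-D3(BJ)/def2-SVP, in electronic energy in the gas phase, lowers the barrier, counted from the reactant at its lowest located minimum, by 1.7 kcal/mol. Last among the levels, going from B3LYP-D3(BJ)/def2-SVP to ωB97X-D/def2-TZVP//B3LYP-D3(BJ)/def2-SVP, in electronic energy in the gas phase, moves the barrier, counted from the reactant at its lowest located minimum, by 0.2 kcal/mol: the two values count as about the same.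

The medium is the final thing to vary. At B3LYP-D3(BJ)/def2-SVP, in electronic energy, a conductor-like polarizable continuum model of toluene in place of the gas phase lowers the barrier, counted from the reactant at its lowest located minimum, by 1.3 kcal/mol. With the second model of that solvent, at B3LYP-D3(BJ)/def2-SVP, in electronic energy, the SMD (solvation model based on density) continuum model of toluene in place of the gas phase lowers the barrier, counted from the reactant at its lowest located minimum, by 1.8 kcal/mol. Turning to the other solvent, at B3LYP-D3(BJ)/def2-SVP, in electronic energy, a conductor-like polarizable continuum model of acetonitrile in place of the gas phase lowers the barrier, counted from the reactant at its lowest located minimum, by 2.3 kcal/mol. With its second model, at B3LYP-D3(BJ)/def2-SVP, in electronic energy, the SMD (solvation model based on density) continuum model of acetonitrile in place of the gas phase lowers the barrier, counted from the reactant at its lowest located minimum, by 2.9 kcal/mol.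

The step leads to the product. The path shows a reaction energy of -25.1 kcal/mol between the minima at the two ends of the path, in electronic energy at B3LYP-D3(BJ)/def2-SVP in the gas phase. The path also has a reaction energy of -21.0 kcal/mol between the minima at the two ends of the path, in electronic energy at ωB97M-V/def2-TZVP//B3LYP-D3(BJ)/def2-SVP in the gas phase. The step has a reaction energy of -21.9 kcal/mol between the reactant and the product, each at its lowest located minimum, in electronic energy at ωB97M-V/def2-TZVP//B3LYP-D3(BJ)/def2-SVP in the gas phase. The blind forecast of -18.0 kcal/mol for the reaction energy in electronic energy between the reactant and the product, each at its lowest located minimum at ωB97M-V/def2-TZVP//B3LYP-D3(BJ)/def2-SVP in the gas phase came out 3.9 kcal/mol too high.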